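`CC[C:1]#[N+:8][O-:6].C[C:5](C1CC1)=[CH2:2]`

Let us start with the ring on the board: five atoms, C1, N8 and O6 from one molecule, C2 and C5 from the other. Here is the reaction as drawn: `CC[C:1]#[N+:8][O-:6].C[C:5](C1CC1)=[CH2:2]>>CC[C:1]1=[N:8][O:6][C@@:5](C)(C2CC2)[CH2:2]1`. The step drawn here, read from left to right, is a 1,3-dipolar cycloaddition of a nitrile oxide to an alkene.

Now we read the left-hand side slowly. C1 carries an ethyl group and is drawn with a triple bond to N8. N8 bears a positive formal charge, and O6, joined to it, bears a negative one. In the other molecule, C2 is a methylene end, double-bonded to C5, and C5 carries a methyl group and a cyclopropyl group. C1 and O6 are the two ends of the chain C1, N8, O6, and C2 and C5 are the two ends of the double bond, so each end finds a partner: C1 meets C2, and O6 meets C5. Two bonds form: C1-C2 and O6-C5. C2-C5 drops to a single bond. C1-N8 is drawn triple on the left and double on the right.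

On the right-hand side the formal charges are gone. The ring runs from C1 to N8, on to O6, on to C5, on to C2 and back to C1. The ethyl group on C1 and the two groups on C5 stand outside that ring.

That leaves two things open for us: the height of the barrier and the place of the transition state on the path. We put our terms on the board. What follows is electronic energy at B3LYP-D3(BJ)/def2-SVP in the gas phase, with each barrier counted from the complex of the two partners, wherever nothing else is named. Bond orders are Wiberg bond orders in the IAO basis and charges are IAO charges. The path has a single stage.

How high is the barrier? The calculation gives a barrier that comes to 16.4 kcal/mol in electronic energy above the complex of the two partners at B3LYP-D3(BJ)/def2-SVP in the gas phase. Beside it stands a barrier that comes to 19.2 kcal/mol in electronic energy above the complex of the two partners at ωB97M-V/def2-TZVP//B3LYP-D3(BJ)/def2-SVP in the gas phase.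

Where does the transition state lie? The transition state lies at 27% of the stretch of the path in which the bonds change. The two forming bonds have made 24% of their change in bond order at the transition state, on average: by that measure (under 40% early, over 60% late) it is early; where it lies on the way, in per cent of the stretch, is another measure.

We put our eye on the new bonds C1-C2 and O6-C5. 27% of the way along the stretch of the path in which the bonds change, the electronic energy at B3LYP-D3(BJ)/def2-SVP in the gas phase lies 16.4 kcal/mol above the complex of the two partners; C1-C2 measures 2.20 Å (bond order 0.29), O6-C5 measures 2.44 Å (0.17).

We stay with C1-C2 and O6-C5 and move on along the path. 76% of the way along that stretch, the energy lies at -12.7 kcal/mol; C1-C2 measures 1.60 Å (bond order 0.92), O6-C5 measures 1.97 Å (0.60).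

From the point at 76% of that stretch the energy has 23.0 kcal/mol yet to fall to the minimum at the product end of the path. The step has a reaction energy of -35.7 kcal/mol in electronic energy between the minima at the two ends of the path at B3LYP-D3(BJ)/def2-SVP in the gas phase. B3LYP-D3(BJ)/def2-SVP puts this step's reaction energy too high: on the same geometries ωB97M-V/def2-TZVP gives -44.3 kcal/mol.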